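`N[C:3](O)=[O:5].[H]/[N:1]=[CH:4]\O`

Carbamic acid carries an amino group and a hydroxyl group on C3, and C3 has a double bond to O5. Formimidic acid carries a hydroxyl group and one hydrogen on C4, which has a double bond to N1, and N1 bears one hydrogen. The step as drawn: `N[C:3](O)=[O:5].[H]/[N:1]=[CH:4]\O>>N[C:3]1(O)[O:5][CH:4](O)[NH:1]1`. A carbon-nitrogen bond forms, a carbon-oxygen bond forms, a carbon-nitrogen double bond becomes a single bond and a carbon-oxygen double bond becomes a single bond: this step and the other members of its class, steps that start from two molecules, taken from a public data set and computed anew, share this pattern of bonds. The sorting looks at the changing bonds and at which of them share an atom, at nothing beyond in the molecules; the members hold up to 9 non-hydrogen atoms. Each molecule brings one double bond with a carbon at one end and a heteroatom at the other. The three neighbours of C3 are all heteroatoms: the amino nitrogen, the hydroxyl oxygen and O5. C4 has two heteroatom neighbours, its hydroxyl oxygen and N1, alongside its hydrogen. The pairing is crossed, with the nitrogen of formimidic acid joining the carbon of carbamic acid and the oxygen of carbamic acid joining the carbon of formimidic acid. C3-N1 forms and O5-C4 forms. C3-O5 drops to a single bond, and C4-N1 drops to a single bond. New in the product is a four-membered ring of C3, O5, C4 and N1, with O5 and N1 across from each other. C3 now bears the amino group, the hydroxyl group, O5 and N1, while C4 bears its hydroxyl group, its hydrogen, O5 and N1. Counted from the separated molecules: electronic energies, gas phase, geometries from B3LYP-D3(BJ)/def2-SVP throughout. The barrier of this step: 51.8 kcal/mol at B3LYP/def2-SVP; 47.7 kcal/mol at B3LYP-D3(BJ)/def2-SVP; the move, -4.1 kcal/mol. Over 88 steps of the class, computed alike, that change has a median of -4.7 kcal/mol; its middle eight tenths run from -5.9 kcal/mol to -3.9 kcal/mol: this step lies inside that span. What carries over to a next step computed alike is the barrier at B3LYP/def2-SVP plus the class's median, with an allowance of 1.2 kcal/mol, as an estimate of the barrier at B3LYP-D3(BJ)/def2-SVP: in the class itself that held for eight of ten or more of the steps. If nothing is added, this step's barrier at B3LYP/def2-SVP is 4.1 kcal/mol off the one at B3LYP-D3(BJ)/def2-SVP; the sum with the median, 47.1 kcal/mol, is 0.6 kcal/mol off, within the allowance. This step is one of the 88 steps counted.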